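Student: How high is the barrier when hydroxylamine adds to this enal while the aminomethyl group shifts, and how far off was a guess made from the drawings alone?

Let us begin with what the forecaster could see, and what not. It had the two reactants, `C=[C:7]([CH:2]=[O:9])[CH2:6]N` and `N[OH:1]`, the single product `C=[C:7]([O:1]N)[CH:2]([OH:9])[CH2:6]N`, the list of bonds that change, and the method to be used. It had no energy, no length and no bond order. The drawings themselves say this. In the reactant C7 carries a terminal methylene group, the aldehyde carbon C2 and the aminomethyl carbon C6. In the product C6 is bonded to C2. Three bonds form: C2-C6, C7-O1 and O9-H1. Two bonds break: C6-C7 and O1-H1. The carbonyl bond C2-O9 drops to a single bond, and the aldehyde of the reactant stands as an alcohol in the product. The reacting atoms O1, H1, O9, C2, C6 and C7 make up a ring of six atoms at the saddle point.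

From this the forecaster reasoned toward a barrier. It thought that hydroxylamine is neither a strong oxygen nucleophile nor a strong acid, so that both of its roles would be unhurried. The forecaster argued that the system offers no easy cyclic arrangement for shifting a carbon group, a proton and an oxygen in one event. It expected the loss of the enal conjugation and of the carbon-oxygen double bond to add to the cost, so the barrier should be very high compared with that of a plain addition. The forecaster assumed that the overall change would cost some energy, since a carbonyl pi bond would be traded for a single bond. The forecaster concluded that the transition state should be central. It pictured the bond from C7 to O1 as only partly made, and it expected the proton to be roughly shared between O1 and O9.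

Now to the saddle point itself, geometry first. The calculation gives C2-C6 at 1.82 Å and C7-O1 at 2.27 Å and O9-H1 at 1.58 Å and C6-C7 at 2.35 Å and O1-H1 at 1.02 Å at the transition state. To judge how much bonding these distances carry we need a convention: the charges are IAO charges and the bond orders are of Wiberg's kind, in the IAO basis, at B3LYP-D3(BJ)/def2-SVP on the data set's geometries. For the migrating carbon the calculation gives a C6-C7 bond order of 0.18 at the transition state and a C2-C6 bond order of 0.56. On the old bond of that carbon: C6-C7 stands at 82% of its change in bond order. On its new bond: C2-C6 stands at 60% of its change in bond order. Turn next to the hydroxylamine part of the ring. There the bond order of C7-O1 at the transition state, 0.20, and that of O9-H1, 0.19, are about the same. The proton is described by an O1-H1 bond order of 0.68 at the transition state, and O1-H1 stands at 22% of its change in bond order. Setting the carbon shift beside the oxygen attack: C6-C7 is further along than C7-O1 at the transition state. Setting it beside the proton: at the transition state, C2-C6 is further along than O9-H1. The carbonyl bond shows a C2-O9 bond order of 1.21 at the transition state, and the calculation puts -0.66 e on O9. Over the whole ring, on average the several forming and breaking bonds stand at 42% of their change in bond order.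

Then the energies, which need their convention too: energies are given in electronic energy at B3LYP-D3/TZVP in the gas phase, unless something else is named, and a barrier is counted from the separate reactants, each as the data set optimised it on its own. The saddle point and the energies, at B3LYP-D3/TZVP, come from the RGD1 data set, which assigned the saddle point to this reaction with a trained classifier and reports no path followed from it at a DFT level; ours, on the data set's geometries, are the bond orders and charges, at B3LYP-D3(BJ)/def2-SVP. The calculation gives a 69.9 kcal/mol barrier in electronic energy at B3LYP-D3/TZVP in the gas phase (above the separate reactants, each as the data set optimised it on its own). For the balance between the two sides it gives a reaction energy of -6.0 kcal/mol in electronic energy at B3LYP-D3/TZVP in the gas phase (between the molecules of the two sides, each as the data set optimised it on its own). At this level the calculation puts the reaction downhill, so the guess that the overall change would cost some energy does not hold. For the way back it gives a reverse barrier in electronic energy at B3LYP-D3/TZVP in the gas phase (above the product as the data set optimised it on its own) that comes to 76.0 kcal/mol.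

That leaves the verdicts, item by item. On the height: the blind forecast of 55.0 kcal/mol for the barrier in electronic energy at B3LYP-D3/TZVP in the gas phase (above the separate reactants, each as the data set optimised it on its own) was 14.9 kcal/mol too low. On the oxygen attack at C7: the blind forecast of 1.95 Å for C7-O1 at the transition state was 0.32 Å too short. On the proton at the carbonyl oxygen: the forecast of 1.25 Å for O9-H1 was 0.33 Å too short. On the position of the saddle point: the blind forecast that the transition state would be central holds: this is a central transition state.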